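How high is the barrier for this step? We turn to the board and draw it.

`COC1=CC(=O)O/C1=C(\COC(C)=O)[C@H](C)[C:4](C)=[O:3].[FeH2:6]<-1<-2(<-[P:8](CC[NH:5]2CC[P]1(C(C)C)C(C)C)(C(C)C)C(C)C)<-[C-]#[O+]>>COC1=CC(=O)O/C1=C(\COC(C)=O)[C@H](C)[C@@H:4](C)[O-:3].[FeH+:6]<-1<-2(<-[P:8](C(C)C)(C(C)C)CC[NH:5]2CC[P]1(C(C)C)C(C)C)<-[C-]#[O+]`

We see a lactone and an iron complex. The lactone is a five-membered ring with a methoxy group, and outside the ring a carbon-carbon double bond leads to an acetoxymethyl arm and to a stereogenic carbon. That carbon bears a methyl group and the methyl ketone C4-O3.

The energies and coordinates rest on OrbMol v2, which is a neural network potential. The two drawn molecules form a single complex at the start. In the drawing an arrow marks a bond for which the ligand gives both electrons. In the starting complex Fe6 holds carbon monoxide and an amine pincer with two diisopropylphosphino arms. An ethylene bridge joins N5 to P8, N5 holds H5, and Fe6 holds both H6a and H6b.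

Now we follow the atoms that move. The step is a hydride transfer from iron to a carbonyl carbon, which gives an ion pair. In the drawing C4-H6a forms while Fe6-H6a breaks. On the far side of the step, C4 is a stereogenic carbon bearing O3 as an alkoxide, and the lactone with its arm stays as drawn.

We write our questions beside the drawing. Which spin state do we assign? How far has H6a travelled at the top? Does H6a leave Fe6 entirely at the end? Where does H5 go?

The complex was taken as a singlet throughout. Bond lengths at the start and the end are left out, as too few were checked. We turn to the saddle point and list the hydrogen in flight first. C4-H6a is 1.56 Å at the top, and Fe6-H6a is 1.70 Å at the top. Then we add the oxygen. At the top O3-C4 comes to 1.26 Å, and O3···H5 is 1.77 Å at the top. N5-H5 is 1.04 Å at the top. Around the iron we note the remaining contacts. Fe6-H6b measures 1.52 Å at the top, and at the top Fe6-N5 comes to 2.06 Å. Fe6-P8 reads 2.23 Å at the top.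

We move along to the second minimum. At the end H6a still bridges to Fe6, though the drawing shows no bond. H5 stays on N5, and at the end it holds O3 in an ion pair, and its own move was not followed.

Now we write the energies on the board. OrbMol v2 aims to copy ωB97M-V/def2-TZVPD, and a small network trained at this level on like steps corrected the electronic energies. The electronic energies hold no zero-point energy, while a hydrogen moves in this step. Gas-phase electronic energy is meant, counted from the starting form. The forward path takes a climb of 15.5 kcal/mol to the saddle point. The barrier is counted from a single arrangement and conformer of the partners, and a lower one is not ruled out. The second minimum sits 13.1 kcal/mol above the first. The ion pair then faces a return barrier of 2.4 kcal/mol. One barrier of the step, forward or back, lies near the error of the method. The remaining steps of the cycle were not computed.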